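In `[CH2:5]=[CH:8]/[CH:1]=[CH:4]\[C@H:7](C)c1cc(F)cc(F)c1` the carbon C7 carries four different things: a methyl group, a difluorophenyl ring, the hydrogen H7 and the chain carbon C4. From C4 a conjugated diene runs through C1 and C8 to the terminal methylene carbon C5, and the C4-C1 double bond is drawn cis. In the step to `[CH3:5]/[CH:8]=[CH:1]\[CH:4]=[C:7](/C)c1cc(F)cc(F)c1` the bond H7-C7 breaks and the bond H7-C5 forms. C7-C4 rises to a double bond and C1-C8 rises to a double bond. C4-C1 drops to a single bond, and C8-C5 drops to a single bond as well. The hydrogen thus moves from one end of a five-carbon chain to the other while both double bonds shift by one position.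

The forecaster reasoned that a hydrogen bridging two carbons in a partly bonded state should be costly. It reasoned that the aryl ring and the tertiary nature of C7 should stabilise radical-like character at the saddle point and weaken the bond to H7. The barrier was therefore expected to lie somewhat below that of an unsubstituted chain. For the reaction energy, the forecaster argued that the product should gain from its internal, more substituted double bonds and from conjugation of the diene with the ring. It thought that the groups on C7 and the fluorine atoms would take back part of this gain.

An energy needs a convention: barriers are counted from the reactant at its lowest located minimum; unless something else is named they are given in electronic energy, in the gas phase, at ωB97M-V/def2-TZVP//B3LYP-D3(BJ)/def2-SVP. For this hydrogen shift the calculation gives a 37.1 kcal/mol barrier in electronic energy above the reactant at its lowest located minimum at ωB97M-V/def2-TZVP//B3LYP-D3(BJ)/def2-SVP in the gas phase. On the height of the saddle point, the blind forecast of 33.0 kcal/mol for the barrier in electronic energy above the reactant at its lowest located minimum at ωB97M-V/def2-TZVP//B3LYP-D3(BJ)/def2-SVP in the gas phase came out 4.1 kcal/mol too low. The balance of the two sides is a -4.7 kcal/mol reaction energy in electronic energy between the separate, relaxed molecules of the two sides at ωB97M-V/def2-TZVP//B3LYP-D3(BJ)/def2-SVP in the gas phase. The blind forecast of -6.0 kcal/mol for the reaction energy in electronic energy between the separate, relaxed molecules of the two sides at ωB97M-V/def2-TZVP//B3LYP-D3(BJ)/def2-SVP in the gas phase came out 1.3 kcal/mol too low, which counts as a hit.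

The path itself offers a second starting point, and the same saddle point then has a 34.6 kcal/mol barrier in electronic energy above the minimum at the reactant end of the path at ωB97M-V/def2-TZVP//B3LYP-D3(BJ)/def2-SVP in the gas phase. With the geometries kept and the level exchanged, the barrier in electronic energy above the reactant at its lowest located minimum in the gas phase, always with the saddle point and the minima on both sides as optimised at B3LYP-D3(BJ)/def2-SVP, comes to 32.6 kcal/mol at B3LYP-D3(BJ)/def2-SVP, 35.5 kcal/mol at B3LYP/6-31G(d), 31.6 kcal/mol at PBE0-D3(BJ)/def2-TZVP and 37.1 kcal/mol at ωB97M-V/def2-TZVP. Against the level of the geometry, in electronic energy in the gas phase, the change from B3LYP-D3(BJ)/def2-SVP to B3LYP/6-31G(d)//B3LYP-D3(BJ)/def2-SVP raises the barrier, counted from the reactant at its lowest located minimum, by 2.9 kcal/mol. For the other hybrid functional, in electronic energy in the gas phase, the change from B3LYP-D3(BJ)/def2-SVP to PBE0-D3(BJ)/def2-TZVP//B3LYP-D3(BJ)/def2-SVP moves the barrier, counted from the reactant at its lowest located minimum, by 1.0 kcal/mol, which counts as about the same.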